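In `CC(=O)[CH:4]=[N+:9]=[N-:2]` the diazo carbon C4 carries an acetyl group and one hydrogen. In `C/[CH:5]=[CH:1]/C1CCC1` the alkene carbon C5 carries a methyl group and the alkene carbon C1 carries a cyclobutyl group.

Which bonds change? The step as drawn is `CC(=O)[CH:4]=[N+:9]=[N-:2].C/[CH:5]=[CH:1]/C1CCC1>>CC(=O)[C@@H:4]1[N:9]=[N:2][C@H:1](C2CCC2)[C@H:5]1C`. As drawn, from left to right, this step is a 1,3-dipolar cycloaddition of a diazo compound to an alkene. C4-C5 and N2-C1 are the two new bonds, and they close a ring of five atoms: C4, N9, N2, C1 and C5. C5-C1 drops to a single bond, and so does C4-N9. In the transition state the carbonyl group on C4 is s-trans, with its oxygen on the side of its bond to C4 away from the double bond C4-N9.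

What should the structures alone say about the barrier? The forecaster reasoned that the acetyl group would make the dipole a poorer nucleophile toward an unactivated alkene. Neither partner should offer a strongly polarized orbital match. The methyl and cyclobutyl groups should hamper both forming bonds. The forecaster judged that the s-trans arrangement would add a little more.

And what should the step release? The forecaster expected a strongly exothermic reaction, with two new bonds replacing the alkene's double bond and the dipole's pi system. It reasoned that the lost conjugation between the carbonyl and C4 would trim this. The consumed internal alkene and the three ring substituents were expected to trim it further.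

How high is the barrier, then? Unless something else is named, barriers are counted from the separated molecules and given in electronic energy, in the gas phase, at ωB97M-V/def2-TZVP//B3LYP-D3(BJ)/def2-SVP. The calculation puts the climb at a barrier of 19.9 kcal/mol at ωB97M-V/def2-TZVP//B3LYP-D3(BJ)/def2-SVP in the gas phase, in electronic energy, above the separated molecules. The blind forecast of 22.0 kcal/mol for the barrier in electronic energy above the separated molecules at ωB97M-V/def2-TZVP//B3LYP-D3(BJ)/def2-SVP in the gas phase proved 2.1 kcal/mol too high.

Does the starting point of the count matter? The two partners also form a complex at the reactant end of the path, and that minimum gives the same saddle point a barrier of 25.3 kcal/mol at ωB97M-V/def2-TZVP//B3LYP-D3(BJ)/def2-SVP in the gas phase, in electronic energy, above the complex of the two partners.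

How far apart do these two zeros lie on the level used for the geometries? Counted from the complex of the two partners the barrier in electronic energy at B3LYP-D3(BJ)/def2-SVP in the gas phase is 7.2 kcal/mol higher than counted from the separated molecules. One caution: in a basis of this size each partner borrows the other's basis functions once the two are close, which lowers the complex and the transition state by a few kcal/mol against the separated molecules (basis-set superposition).

What does the level of theory do to the number? On the geometries optimised at B3LYP-D3(BJ)/def2-SVP, the saddle point's and those of the minima on both sides, the barrier in electronic energy above the separated molecules in the gas phase comes to 15.8 kcal/mol at B3LYP-D3(BJ)/def2-SVP, 19.0 kcal/mol at B3LYP-D3(BJ)/def2-TZVP, 22.0 kcal/mol at ωB97X-D/def2-TZVP and 19.9 kcal/mol at ωB97M-V/def2-TZVP. Going from B3LYP-D3(BJ)/def2-SVP to B3LYP-D3(BJ)/def2-TZVP//B3LYP-D3(BJ)/def2-SVP, in electronic energy in the gas phase, raises the barrier, counted from the separated molecules, by 3.2 kcal/mol. In the same way, going from B3LYP-D3(BJ)/def2-SVP to ωB97X-D/def2-TZVP//B3LYP-D3(BJ)/def2-SVP, in electronic energy in the gas phase, raises the barrier, counted from the separated molecules, by 6.2 kcal/mol.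

What does a continuum medium do? At B3LYP-D3(BJ)/def2-SVP, in electronic energy, a conductor-like polarizable continuum model of acetonitrile in place of the gas phase raises the barrier, counted from the separated molecules, by 1.4 kcal/mol. Next, at B3LYP-D3(BJ)/def2-SVP, in electronic energy, the SMD (solvation model based on density) continuum model of acetonitrile in place of the gas phase moves the barrier, counted from the separated molecules, by 1.0 kcal/mol: the two values count as about the same. Then, at B3LYP-D3(BJ)/def2-SVP, in electronic energy, a conductor-like polarizable continuum model of toluene in place of the gas phase moves the barrier, counted from the separated molecules, by 0.8 kcal/mol: the two values count as about the same. Finally, at B3LYP-D3(BJ)/def2-SVP, in electronic energy, the SMD (solvation model based on density) continuum model of toluene in place of the gas phase moves the barrier, counted from the separated molecules, by 1.0 kcal/mol: the two values count as about the same.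

Where does the step lead? The path has a -28.0 kcal/mol reaction energy at ωB97M-V/def2-TZVP//B3LYP-D3(BJ)/def2-SVP in the gas phase, in electronic energy, between the minima at the two ends of the path. The same path shows a -20.0 kcal/mol reaction energy at B3LYP-D3(BJ)/def2-SVP in the gas phase, in electronic energy, between the minima at the two ends of the path. The two sides give a -33.6 kcal/mol reaction energy at ωB97M-V/def2-TZVP//B3LYP-D3(BJ)/def2-SVP in the gas phase, in electronic energy, between the separate, relaxed molecules of the two sides. The blind forecast of -30.0 kcal/mol for the reaction energy in electronic energy between the separate, relaxed molecules of the two sides at ωB97M-V/def2-TZVP//B3LYP-D3(BJ)/def2-SVP in the gas phase proved 3.6 kcal/mol too high.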